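Which bonds have to be made and broken in `c1cc([C:7]([O:9][CH2:5][CH:1]=[CH2:4])=[S:8])ccn1>>c1cc([C:7](=[O:9])[S:8][CH2:4][CH:1]=[CH2:5])ccn1`? The step drawn here, read from left to right, is a [3,3] rearrangement of an O-allylic thiono compound to the S-allylic thiolo compound, drawn as one step. The bond to make is S8-C4, and the bond to break is O9-C5.

What are the two molecules? On the left stands an allyl thiono ester, with the allyl chain on O9 through its methylene carbon C5. On the right stands an allyl thiolo ester, with the allyl chain on S8 through its methylene carbon C4.

Which other bonds change as drawn? At the ester carbon, C7-O9 rises to a double bond and S8-C7 drops to a single bond. In the chain, C5-C1 rises to a double bond and C1-C4 drops to a single bond.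

What sits at the reacting atoms? C7 bears a pyridine ring, joined through the ring carbon opposite the ring nitrogen. C1 bears one hydrogen, and C4 and C5 bear two each. At the saddle point the reacting atoms form a ring of six atoms, a chair.

The structures are the gas-phase ones throughout, and a solvent model is laid on them in single-point calculations; every barrier here is an electronic energy at B3LYP-D3(BJ)/def2-SVP; as its zero a barrier has the reactant at its lowest located minimum. This step has a barrier of 28.0 kcal/mol in the gas phase and one of 25.4 kcal/mol in a conductor-like polarizable continuum model of acetonitrile, and the shift is -2.6 kcal/mol. Across the 367 steps counted in this class, the shifts centre on a median of -1.6 kcal/mol, with eight of ten inside -2.5 kcal/mol to -0.5 kcal/mol; this step is one of the counted; it lies below that span. For a further step that belongs to this class, take 1.6 kcal/mol off the value in the gas phase, and the result estimates that step's barrier in the conductor-like model of acetonitrile; the margin that goes with the estimate is 1.1 kcal/mol, the farthest that the span runs from its median; no error of a continuum model is in that margin, only the spread of the shift; with 1.1 kcal/mol of margin on 1.6 kcal/mol, eight cases of ten share the sign of the shift, while its size runs from -2.5 kcal/mol to -0.5 kcal/mol. Carried out on this step, the rule gives 28.0 kcal/mol less 1.6 kcal/mol, that is 26.4 kcal/mol; computed in the conductor-like model of acetonitrile, the barrier is 25.4 kcal/mol; the two lie 1.0 kcal/mol apart, inside the margin; had nothing been taken off, 2.6 kcal/mol would lie between the two; a step past the span's end nearer the median may still be inside the margin, which goes by the longer side.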